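What can be read off the drawing before any energy is asked for? The reactant `C/[CH:9]=[C:3](\O)[NH:8][C:5](=O)O` has a hydroxyl group on C3 and a methyl group on C9, and these two carbons share a double bond. N8 carries one hydrogen and links C3 to C5, which is the carbon of a carboxyl group. In the product `[H]/[N:8]=[C:3](\O)[CH:9](C)[C:5](=O)O` that carboxyl carbon sits on C9, next to the methyl group, and N8 keeps its hydrogen.

Which bonds have to change? C5-C9 forms. N8-C5 breaks. N8-C3 rises to a double bond, and C3-C9 drops to a single bond. No atom leaves the molecule, and the reacting atoms N8, C3, C9 and C5 form a ring of four atoms at the transition state.

What would one say from the structures alone? The forecaster reasoned that the migrating carbon has to lean over the double bond while its carbonyl group gives up its conjugation with nitrogen. It reasoned that the hydroxyl group on C3 and the carboxyl group on C5 should ease the shift somewhat, yet it still expected a costly step with no partner to relay protons. The forecaster thought that N8-C5 would stretch ahead of the closing of C5-C9, because the lone pair on nitrogen and the growing double bond to C3 should support the loosening. The transition state was therefore expected to be late. The descent to the product should be continuous, in a single stage and free of any hidden intermediate.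

Two conventions have to be known before any number can be weighed. For the energies, barriers are counted from the minimum at the reactant end of the path; unless something else is named they are given in electronic energy, in the gas phase, at B3LYP-D3(BJ)/def2-SVP. For the bonds, bond orders are Wiberg bond orders in the IAO basis.

Where do C5 and its two partners stand at the start of the stretch? In the calculation, at 1% of the stretch of the path in which the bonds change the electronic energy at B3LYP-D3(BJ)/def2-SVP in the gas phase is 24.2 kcal/mol above the minimum at the reactant end of the path, with C5-C9 at 2.51 Å (bond order 0.02), N8-C5 at 1.44 Å (0.98).

The next thing to know is where the top of the path lies. As computed, the transition state comes at 52% of the stretch of the path in which the bonds change. On that position, the blind forecast that the transition state would be late does not hold: judged by how far the bond changes have come, the transition state is central.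

How high is that top? The path's own energy profile yields a barrier in electronic energy above the minimum at the reactant end of the path at B3LYP-D3(BJ)/def2-SVP in the gas phase that comes to 56.7 kcal/mol. A second level on the same geometries yields a barrier in electronic energy above the minimum at the reactant end of the path at ωB97M-V/def2-TZVP//B3LYP-D3(BJ)/def2-SVP in the gas phase that comes to 55.6 kcal/mol. The blind forecast of 38.0 kcal/mol for the barrier in electronic energy above the minimum at the reactant end of the path at B3LYP-D3(BJ)/def2-SVP in the gas phase lies 18.7 kcal/mol under the calculated value.

How do the two bonds to C5 share the stretch? For the new bond, C5-C9 reaches half of its change at 51% of the stretch of the path in which the bonds change, and for the old one, N8-C5 reaches half of its change at 59% of that stretch. Regarding the sequence: the blind forecast that N8-C5 would change before C5-C9 along the path is one that the numbers lean against: they put C5-C9 ahead, though not by enough on every measure for a firm call.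

What remains to look at is the far end of the stretch, where C5 has changed partners. There, at 100% of the stretch of the path in which the bonds change the electronic energy at B3LYP-D3(BJ)/def2-SVP in the gas phase is 20.4 kcal/mol above the minimum at the reactant end of the path, with C5-C9 at 1.62 Å (bond order 0.89), N8-C5 at 2.22 Å (0.07).

Does anything interrupt the way between these two ends? The blind forecast that the path would run in one stage holds: the path has a single stage.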